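Which bonds have to be made and broken when the two molecules in `O=Cc1cccc([C:9]#[N+:4][S-:2])c1.N#C[C:3]#[C:5]C#N>>N#C[c:3]1[c:9](-c2cccc(C=O)c2)[n:4][s:2][c:5]1C#N` react, and what does the calculation say about the barrier of that step?

As drawn, from left to right, this step is a 1,3-dipolar cycloaddition of a nitrile sulfide to an alkyne.

Two bonds have to be made, C9-C3 and S2-C5, and the list of bonds to break stays empty: every pair of atoms bonded in the reactants is still bonded in the product. What the pairs C9-N4 and C3-C5 give up is bond order. C9-N4 is a triple bond as drawn in the reactant and a ring bond in the product. C3-C5, the triple bond of the alkyne, is likewise a ring bond in the product.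

Now look at what sits at these atoms. The nitrile sulfide `O=Cc1cccc([C:9]#[N+:4][S-:2])c1` is a benzene ring with two substituents in a meta relation. One is an aldehyde group, which holds none of the labelled atoms. The other is the chain of C9, N4 and S2: C9 is attached to the benzene ring, N4 carries the formal positive charge, and S2 carries the formal negative charge and stands at the end of the chain. The alkyne `N#C[C:3]#[C:5]C#N` is symmetric as drawn, and C3 and C5 each bear one cyano group.

The product `N#C[c:5]1[s:2][n:4][c:9](-c2cccc(C=O)c2)[c:3]1C#N` has one new five-membered ring, an isothiazole made of S2, N4, C9, C3 and C5. In it C9 bears the benzene ring with its aldehyde group, C3 and C5 each keep their cyano group, and the formal charges on N4 and S2 are gone.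

Electronic energies in the gas phase, barriers from the complex of the two partners; both levels on geometries from B3LYP-D3(BJ)/def2-SVP. The two molecules first bind to a complex that lies 7.7 kcal/mol below them at B3LYP-D3(BJ)/def2-SVP; from the separated molecules the saddle point stands at 1.8 kcal/mol: the barriers here count from the complex, where the climb starts. One caution: in a basis of this size each partner borrows the other's basis functions once the two are close, which lowers the complex and the transition state by a few kcal/mol against the separated molecules (basis-set superposition). This step's barrier is 9.5 kcal/mol at B3LYP-D3(BJ)/def2-SVP and 9.0 kcal/mol at ωB97M-V/def2-TZVP: it moves by -0.5 kcal/mol. Eight of ten of the 363 steps of its class computed alike show a move between +0.8 kcal/mol and +3.1 kcal/mol, with a median of +2.1 kcal/mol: this step lies under the lower end of that span. For a next step of this class computed alike: add the class's median to the barrier at B3LYP-D3(BJ)/def2-SVP and allow for 1.3 kcal/mol: in eight of ten or more of these steps the sum lay that near the barrier at ωB97M-V/def2-TZVP. For this step the sum is 11.6 kcal/mol and the barrier at ωB97M-V/def2-TZVP 9.0 kcal/mol: 2.6 kcal/mol apart, outside the allowance; without the median added the miss is 0.5 kcal/mol; this step is one of the 363 steps counted.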